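`C[C:8](=[S:9])[O:3][c:1]1ccccc1Oc1ccccc1>>C[C:8]([S:9][c:1]1ccccc1Oc1ccccc1)=[O:3]`

`C[C:8](=[S:9])[O:3][c:1]1ccccc1-c1cccnc1>>C[C:8]([S:9][c:1]1ccccc1-c1cccnc1)=[O:3]`

The two reactions shown share their class: either one, taken from left to right as drawn, is a 1,3 shift of an aryl group from oxygen to sulfur in O-aryl thiono compounds.

Swap one group on the aryl ring and the phenoxy member becomes the 3-pyridyl member. On the left-hand side of each reaction, C8 carries a methyl group, a double bond to S9 and a single bond to O3, and O3 is bonded to C1 of the substituted benzene ring. On the right-hand side, S9 is bonded to C1, and C8 carries the methyl group, a single bond to S9 and a double bond to O3. The two sides of each reaction are isomers: the same atoms, joined up differently. For both members, the right-hand side has the new bond C1-S9, and C1-O3 is gone. C8-S9 drops to a single bond. O3-C8 rises to a double bond. The changed group sits on the ring carbon next to C1, on both sides of each reaction. It therefore stands next to an atom whose bonds change, and on none of the labelled atoms itself. In the phenoxy member, that ring carbon carries an oxygen atom, and this oxygen carries a phenyl ring. In the 3-pyridyl member, the same ring carbon is bonded directly to a pyridine ring, through the ring carbon at position three, counted from the ring nitrogen.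

Neither the kind of energy nor the medium changes: each number is an electronic reaction energy in the gas phase; a difference of 1.0 kcal/mol or less is too close to call; above that, the lower reaction energy is the more negative or less positive one; a reaction energy is, for both members, the difference between the reactant and the product, each at its lowest located minimum, left-hand side subtracted from right-hand side; the four numbers rest on the structures optimised at B3LYP-D3(BJ)/def2-SVP.

The phenoxy member has a reaction energy of -11.6 kcal/mol at M06-2X/def2-TZVP, the 3-pyridyl member one of -9.7 kcal/mol, so that the phenoxy member lies 1.9 kcal/mol lower.

At ωB97M-V/def2-TZVP the phenoxy member shows a reaction energy of -13.3 kcal/mol, the 3-pyridyl member one of -11.1 kcal/mol: the phenoxy member is lower in reaction energy by 2.2 kcal/mol.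

The 3-pyridyl member's reaction energy less the phenoxy member's equals the energy of an exchange on paper, in which the 3-pyridyl member's reaction runs forwards and the phenoxy member's backwards.

Between M06-2X/def2-TZVP and ωB97M-V/def2-TZVP the shifts in reaction energy are -1.7 kcal/mol for the phenoxy member, -1.4 kcal/mol for the 3-pyridyl member; with its sign, the difference is +1.9 kcal/mol before and +2.2 kcal/mol after the change, 0.3 kcal/mol apart.

The count for this class covers 160 pairs built from 145 reactions: by size, reaction energies shift by 1.3 kcal/mol in the median and differences change by 0.1 kcal/mol; eight in ten differences change by no more than 0.2 kcal/mol; 52 pairs can be ranked at M06-2X/def2-TZVP, and at ωB97M-V/def2-TZVP the ranking is unchanged in 50, reversed in none and lost, as too close, in 2; the pairs counted for the class include this pair.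

In the case of one more pair from this class, the difference at M06-2X/def2-TZVP serves as the estimate at ωB97M-V/def2-TZVP, to within 0.2 kcal/mol eight times out of ten; in 50 of the 52 ranked pairs the lower member stays the same; a difference changes by 0.1 kcal/mol in the median, a reaction energy on its own shifts by 1.3 kcal/mol: at least twice as much; the 0.2 kcal/mol reflects how the differences scatter, not how accurate either level is.

For this pair the rule is off by 0.3 kcal/mol, a miss outside the 0.2 kcal/mol that covers eight pairs in ten; the ranking is the same both times: the phenoxy member lies lower at M06-2X/def2-TZVP and at ωB97M-V/def2-TZVP.

How often such an estimate holds was counted on some computed cases of the class; for further cases it may hold less often.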